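`C=CC[N+:2](=[CH2:8])[O-:9].C[C:6]1=[CH:1]C1`

Five atoms make up the ring in which the bonds change: N2, C8 and O9 of one molecule, C6 and C1 of the other. The allyl member shows it in full: `C=CC[N+:2](=[CH2:8])[O-:9].C[C:6]1=[CH:1]C1>>C=CC[N:2]1[CH2:8][C@:6]2(C)C[C@@H:1]2[O:9]1`. One molecule, `C=CC[N+:2](=[CH2:8])[O-:9]`, offers a chain of three atoms, with C8 doubly bound to a positively charged N2 and a negatively charged O9 singly bound to it. The other, `C[C:6]1=[CH:1]C1`, offers the double bond C6-C1 of a three-membered ring, with a methyl group on C6. Two bonds form, C8-C6 and O9-C1, one at each end of the chain. C8-N2 drops to a single bond, and C6-C1 drops to a single bond. In the drawn product, `C=CC[N:2]1[CH2:8][C@:6]2(C)C[C@@H:1]2[O:9]1`, the charges are gone, and the new five-membered ring shares the bond C6-C1 with the three-membered ring.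

What differs from one member to the next? One group, and it stands on N2. That atom belongs to the ring of five, yet the group itself takes part in none of the bonds that change. C8, O9, C6 and C1 carry the same substituents in all four members.

How do the four groups compare as drawn? The allyl group joins N2 through a methylene carbon, and the next carbon along carries a carbon-carbon double bond. In `[CH2:8]=[N+:2]([O-:9])c1ccccc1` the phenyl group joins N2 through an atom of a six-membered ring with three alternating double bonds. In `[CH2:8]=[N+:2]([O-:9])C1CC1` the cyclopropyl group joins N2 through an atom of a three-membered ring. In `[CH2:8]=[N+:2]([O-:9])CC(=O)OC` the (methoxycarbonyl)methyl group again joins N2 through a methylene carbon, and that carbon carries the ester group. Two members thus have a ring atom on N2, and two have a methylene carbon there.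

Does that grouping show in the height of the saddle point, and what changes along with it? For the energies, barriers are counted from the separated molecules; unless something else is named they are given in electronic energy, in the gas phase, at ωB97M-V/def2-TZVP//B3LYP-D3(BJ)/def2-SVP. With the group on N2 as the one change, in rising order of the barrier in electronic energy above the separated molecules at ωB97M-V/def2-TZVP//B3LYP-D3(BJ)/def2-SVP in the gas phase: the phenyl member, 5.6 kcal/mol; the (methoxycarbonyl)methyl member, 9.0 kcal/mol, and the allyl member, 9.0 kcal/mol, and the cyclopropyl member, 9.4 kcal/mol, about the same.

How wide is the spread? The calculation finds a range of 3.8 kcal/mol between the lowest and the highest value of the barrier in electronic energy above the separated molecules at ωB97M-V/def2-TZVP//B3LYP-D3(BJ)/def2-SVP in the gas phase in the series. Counted with the energies of the optimised geometries, the series has a range of 4.1 kcal/mol between the lowest and the highest value of the barrier in electronic energy above the separated molecules at B3LYP-D3(BJ)/def2-SVP in the gas phase in the series.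

Now the whole step, from the separate molecules to the bicyclic product. Does its energy change from group to group along with the barrier? In rising order of the reaction energy in electronic energy between the separate, relaxed molecules of the two sides at ωB97M-V/def2-TZVP//B3LYP-D3(BJ)/def2-SVP in the gas phase: the phenyl member, -60.5 kcal/mol; the (methoxycarbonyl)methyl member, -59.1 kcal/mol; the allyl member, -56.6 kcal/mol, and the cyclopropyl member, -55.8 kcal/mol, about the same.

Next comes the question of how far the bonds have come by the saddle point. For this, by bond order is meant the Wiberg bond order in the IAO basis, at B3LYP-D3(BJ)/def2-SVP. Where on the path do the four saddle points stand? The transition state is early in all four members. The two new bonds give one mean for each member. On average the two forming bonds stand at 30% of their change in bond order at the transition state of the allyl member, and on average the two forming bonds stand at 24% of their change in bond order at the transition state of the phenyl member. For the remaining pair, on average the two forming bonds stand at 30% of their change in bond order at the transition state of the cyclopropyl member, and on average the two forming bonds stand at 29% of their change in bond order at the transition state of the (methoxycarbonyl)methyl member.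

How evenly do the bonds change at each saddle point? One number per member answers that. The computed structures carry a synchronicity of 0.93 at the transition state of the allyl member and a synchronicity of 0.93 at the transition state of the phenyl member. The remaining two carry a synchronicity of 0.91 at the transition state of the cyclopropyl member and a synchronicity of 0.94 at the transition state of the (methoxycarbonyl)methyl member.

Where does each of the two new bonds stand, group by group? Take the allyl group again. C8-C6 stands at 32% of its change in bond order at the transition state of the allyl member, and O9-C1 stands at 28% of its change in bond order. C8-C6 and O9-C1 are about equally far along at the transition state of the allyl member. Now the phenyl group. C8-C6 stands at 26% of its change in bond order at the transition state of the phenyl member, and O9-C1 stands at 22% of its change in bond order. C8-C6 and O9-C1 are about equally far along at the transition state of the phenyl member. The cyclopropyl group comes next. C8-C6 stands at 32% of its change in bond order at the transition state of the cyclopropyl member, and O9-C1 stands at 27% of its change in bond order. Then the group with the ester. C8-C6 stands at 31% of its change in bond order at the transition state of the (methoxycarbonyl)methyl member, and O9-C1 stands at 27% of its change in bond order. C8-C6 and O9-C1 are about equally far along at the transition state of the (methoxycarbonyl)methyl member.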